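Exam question: starting from the structures, follow the step `C[CH:7]=[N+:5]=[N-:8].CC[C:6]#[CH:4]>>CC[C:6]1=[CH:4][C@H:7](C)[N:5]=[N:8]1` along its path and state where its transition state lies and how high it stands.

At the reactant end there are two separate molecules, the diazo compound `C[CH:7]=[N+:5]=[N-:8]` and the alkyne `CC[C:6]#[CH:4]`. In the diazo compound, C7 carries a methyl group and one hydrogen and is double-bonded to N5. N5 bears the formal positive charge and is joined to the terminal nitrogen N8, which bears the formal negative charge. In the alkyne, C4 is the terminal carbon with its hydrogen, C6 carries the ethyl group, and a triple bond joins the two. No bond links the two molecules yet.

The drawn product `CC[C:6]1=[CH:4][C@H:7](C)[N:5]=[N:8]1` tells what has to happen. It holds a ring of five atoms. That ring runs through C7, C4, C6, N8 and N5 and back to C7. Two bonds form, C7-C4 and N8-C6. C7 and N8 are the two ends of the chain of three atoms, C4 and C6 are the two carbons of the triple bond, and each end takes one carbon. The ethyl group on C6 therefore stands next to N8 in the ring, and C4, which keeps its hydrogen, stands next to C7. C7-N5 drops to a single bond and C4-C6 drops to a double bond. C7 keeps its methyl group and its hydrogen and is drawn as a stereocentre.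

As drawn, from left to right, this step is a 1,3-dipolar cycloaddition of a diazo compound to an alkyne.

Two conventions hold for all that comes next. Unless the sentence names something else, read every energy as electronic energy at B3LYP-D3(BJ)/def2-SVP in the gas phase and every barrier as measured from the complex of the two partners. The charges are IAO charges and the bond orders are of Wiberg's kind, in the IAO basis.

Take C7 and C4, then N8 and C6, on the climb: the point at 25% of the stretch of the path in which the bonds change has an electronic energy at B3LYP-D3(BJ)/def2-SVP in the gas phase of 15.1 kcal/mol above the complex of the two partners, with 2.29 Å for C7-C4 (bond order 0.25), 2.42 Å for N8-C6 (0.19).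

Where does the transition state lie? 29% of the stretch of the path in which the bonds change lies before the transition state.

How far have the two forming bonds come there? At the transition state the two forming bonds stand, on average, at 25% of their change in bond order; under 40% counts as early and over 60% as late, so it is early; the per cent of the stretch measures something else, the place on the way.

How high is the barrier? The calculation finds a barrier of 15.3 kcal/mol above the complex of the two partners, in electronic energy at B3LYP-D3(BJ)/def2-SVP in the gas phase. Beside it stands a barrier of 17.5 kcal/mol above the complex of the two partners, in electronic energy at ωB97M-V/def2-TZVP//B3LYP-D3(BJ)/def2-SVP in the gas phase.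

The path has a single stage.

Now look again at C7 with C4 and at N8 with C6: the point at 96% of the stretch of the path in which the bonds change has an electronic energy at B3LYP-D3(BJ)/def2-SVP in the gas phase of 40.8 kcal/mol below the complex of the two partners, with 1.53 Å for C7-C4 (bond order 1.00), 1.60 Å for N8-C6 (0.95).

The point at 96% of that stretch is not the path's end: its energy stands 12.0 kcal/mol above the minimum at the product end of the path. The step has a reaction energy that comes to -52.8 kcal/mol between the minima at the two ends of the path, in electronic energy at B3LYP-D3(BJ)/def2-SVP in the gas phase.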